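The forecaster saw the structures, the bonds that change, the level, the medium and the questions asked. It saw no number of the calculation. The step in front of it was `COc1ccc(-c2ccc(-[c:9]3[n:3][s:5][c:1](=O)[o:6]3)s2)cc1>>COc1ccc(-c2ccc([C:9]#[N+:3][S-:5])s2)cc1.O=[C:1]=[O:6]`.

As drawn, from left to right, this step is a loss of carbon dioxide from a 1,3,4-oxathiazol-2-one to a nitrile sulfide.

What do the drawn structures show? The reactant holds a five-membered ring of C9, N3, S5, C1 and O6. C1 carries a carbonyl oxygen outside the ring. C9 carries a thiophene ring, which in turn bears a methoxyphenyl group. Two bonds break, C9-O6 and S5-C1. C1 and O6 leave with the carbonyl oxygen as carbon dioxide. C9, N3 and S5 stay on the thiophene, and the product is drawn with a triple bond between C9 and N3, a positive charge on N3 and a negative charge on S5.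

How high should the barrier be? The forecaster reasoned that carbon dioxide and the new triple bond would pay for part of the climb. It reasoned that the high energy of the dipole would offset that gain. The forecaster argued that the conjugated thienyl and anisyl groups should spread the developing positive charge and lower the barrier somewhat. It settled on a single figure from these thoughts.

How long should the two breaking bonds be at the saddle point? The forecaster reasoned that S5-C1 was the weaker and longer bond and would stretch the more. It reasoned that C9-O6 was stronger through conjugation into the ring and would stretch less.

Where should the saddle point lie on the path? The forecaster expected both bonds to be largely broken before the release of carbon dioxide and the formation of the dipole would pay back the cost. It concluded that the transition state would be late.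

Now the energies. Barriers are counted from the reactant at its lowest located minimum; unless something else is named they are given in electronic energy, in the gas phase, at ωB97M-V/def2-TZVP//B3LYP-D3(BJ)/def2-SVP.

What is the energy balance of the step? From end to end, the calculation has a reaction energy in electronic energy between the separate, relaxed molecules of the two sides at ωB97M-V/def2-TZVP//B3LYP-D3(BJ)/def2-SVP in the gas phase that comes to 21.9 kcal/mol.

And the climb itself? The calculation gives a 41.3 kcal/mol barrier in electronic energy above the reactant at its lowest located minimum at ωB97M-V/def2-TZVP//B3LYP-D3(BJ)/def2-SVP in the gas phase. The blind forecast of 31.0 kcal/mol for the barrier in electronic energy above the reactant at its lowest located minimum at ωB97M-V/def2-TZVP//B3LYP-D3(BJ)/def2-SVP in the gas phase lies 10.3 kcal/mol under the calculated value.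

Next come the two ring bonds, in ångströms. The optimised structures take the carbon-oxygen bond from a C9-O6 distance of 1.37 Å at the reactant end of the path to a C9-O6 distance of 2.05 Å at the transition state. The forecast of 1.90 Å for C9-O6 is 0.15 Å shorter than the calculated value and counts as a hit.

The sulfur-carbon bond goes from an S5-C1 distance of 1.79 Å at the reactant end of the path to an S5-C1 distance of 2.17 Å at the transition state. The forecast of 2.40 Å for S5-C1 is 0.23 Å longer than the calculated value. The guess that S5-C1 would stretch the more does not hold: C9-O6 has stretched further.

What does the motion at the saddle point look like? The structure has a single imaginary frequency of 414i cm-1. Of the stretching of the two breaking bonds in the imaginary mode, C9-O6 makes up 61%. The path runs in one stage.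

What do the electrons do on the way there? The charges are IAO charges and the bond orders are of Wiberg's kind, in the IAO basis, at B3LYP-D3(BJ)/def2-SVP. The ring sulfur goes from S5 with a charge of 0.35 e at the reactant end of the path to S5 with a charge of 0.11 e at the transition state. The ring oxygen goes from O6 with a charge of -0.30 e at the reactant end of the path to O6 with a charge of -0.44 e at the transition state.

How far have the bonds come? The breaking pair shows C9-O6 with a bond order of 0.27 and S5-C1 with a bond order of 0.54. Two other ring bonds show C9-N3 with a bond order of 2.18 and C1-O6 with a bond order of 1.54. C9-O6 has covered 74% of the way to its product bond order, and S5-C1 has covered 48% of the way to its product bond order. The two breaking bonds have made 61% of their change in bond order on average. The blind forecast that the transition state would be late holds: the saddle point is late.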